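The question is which bonds change in the step `C[C:8]1=[C:4](c2ccncc2)[CH2:7][C:5](=[O:3])[CH2:2]1>>C[C:8]([C:4](c1ccncc1)=[CH2:7])=[CH2:2].[C-:5]#[O+:3]`, and what barrier the calculation gives for it. C8 bears a methyl group and C4 a pyridine ring, joined through the ring carbon opposite the nitrogen, while C2 and C7 are methylene carbons and C5 carries the carbonyl oxygen O3. The reactant `C[C:8]1=[C:4](c2ccncc2)[CH2:7][C:5](=[O:3])[CH2:2]1` is a ketone with a five-membered ring, and that ring holds one carbon-carbon double bond. The step drawn here, read from left to right, is a cheletropic loss of carbon monoxide from a cyclic ketone to a diene. The drawn double bond joins C4 and C8, the two substituted ring carbons, and neither of them is bonded to C5. Each methylene carbon links one of them to the carbonyl carbon: C2 joins C8 to C5, and C7 joins C4 to C5. Two bonds break, C7-C5 and C2-C5, both at the carbonyl carbon, and the ring is lost. C5 departs with O3 as carbon monoxide, `[C-:5]#[O+:3]`. C5-O3, a double bond in the reactant, is drawn there as a triple bond, with a formal negative charge on C5 and a formal positive charge on O3. C7-C4 rises to a double bond, and C8-C2 rises to a double bond, while C4-C8 drops to a single bond. The diene `[CH2:2]=[C:8](C)[C:4](=[CH2:7])c1ccncc1` is an open chain whose new double bonds end in the methylene carbons C2 and C7. C8 bears the methyl group and C4 the pyridine ring, as in the reactant. Gas phase, electronic energies, barriers from the reactant at its lowest located minimum; the geometries come from B3LYP-D3(BJ)/def2-SVP. At B3LYP/def2-SVP this step's barrier is 57.6 kcal/mol, at B3LYP-D3(BJ)/def2-SVP 55.9 kcal/mol: a move by -1.7 kcal/mol. Its class, 378 steps computed alike, has a median of -1.1 kcal/mol for that change, with eight of ten from -1.8 kcal/mol to -0.6 kcal/mol: this step lies inside that span. What to allow for on a next step of this class computed alike: 0.7 kcal/mol around the barrier at B3LYP/def2-SVP with the class's median added, as in eight of ten or more of these steps. For this step the sum is 56.5 kcal/mol and the barrier at B3LYP-D3(BJ)/def2-SVP 55.9 kcal/mol: 0.6 kcal/mol apart, within the allowance.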